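Look at the reaction on the board: `C1C[N+:9]([O-:5])=[CH:2]C1.C/[CH:8]=[CH:1]/CO>>C[C@H:8]1[O:5][N:9]2CCC[C@H:2]2[C@@H:1]1CO`. What sits on the reacting atoms? On the left, C2 and N9 belong to a five-membered ring, C2 carries one hydrogen, and N9 bears O5. N9 has the positive formal charge and O5 the negative one. On the alkene, C8 carries a methyl group and C1 carries a hydroxymethyl group. Which bonds must change? Two new bonds form, C2-C1 and O5-C8. C2-N9 drops to a single bond, and C1-C8 drops to a single bond.

The step drawn here, read from left to right, is a 1,3-dipolar cycloaddition of a nitrone to an alkene.

What would you expect from the structures alone? The forecaster judged the alkene to be unactivated, with only weak donors on it. The forecaster reasoned that the frontier-orbital gap would be moderate. The forecaster argued that both alkene carbons must pyramidalize, so the barrier should sit somewhat above that of a terminal alkene. And the energy of the whole step? The forecaster reasoned that two pi bonds become two sigma bonds. It expected a strongly exothermic step that the loss of the nitrone's delocalization would temper slightly.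

Now to the calculation, and first its convention: unless the sentence names something else, read every energy as electronic energy at ωB97M-V/def2-TZVP on geometries from B3LYP-D3(BJ)/def2-SVP in the gas phase and every barrier as measured from the separated molecules. How high is the climb? The saddle point lies at a barrier that comes to 14.2 kcal/mol in electronic energy above the separated molecules at ωB97M-V/def2-TZVP//B3LYP-D3(BJ)/def2-SVP in the gas phase. As to that height, the blind forecast of 17.0 kcal/mol for the barrier in electronic energy above the separated molecules at ωB97M-V/def2-TZVP//B3LYP-D3(BJ)/def2-SVP in the gas phase was 2.8 kcal/mol too high.

Does that number depend on the method? Keep the structures and change the functional: on the geometries optimised at B3LYP-D3(BJ)/def2-SVP, the saddle point's and those of the minima on both sides, the barrier in electronic energy above the separated molecules in the gas phase comes to 8.7 kcal/mol at B3LYP-D3(BJ)/def2-SVP, 15.6 kcal/mol at M06-2X/def2-TZVP, 7.5 kcal/mol at PBE0-D3(BJ)/def2-SVP, 14.5 kcal/mol at ωB97X-D/6-311+G(d,p) and 14.2 kcal/mol at ωB97M-V/def2-TZVP. Now set each one against the method that built the geometries. Going from B3LYP-D3(BJ)/def2-SVP to M06-2X/def2-TZVP//B3LYP-D3(BJ)/def2-SVP, in electronic energy in the gas phase, raises the barrier, counted from the separated molecules, by 6.9 kcal/mol. Going from B3LYP-D3(BJ)/def2-SVP to ωB97X-D/6-311+G(d,p)//B3LYP-D3(BJ)/def2-SVP, in electronic energy in the gas phase, raises the barrier, counted from the separated molecules, by 5.8 kcal/mol. Going from B3LYP-D3(BJ)/def2-SVP to PBE0-D3(BJ)/def2-SVP//B3LYP-D3(BJ)/def2-SVP, in electronic energy in the gas phase, lowers the barrier, counted from the separated molecules, by 1.2 kcal/mol.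

What happens once you surround the molecules with a continuum? Take acetonitrile: the barrier, counted from the separated molecules, rises by 3.9 kcal/mol on the way from the gas phase into a conductor-like polarizable continuum model of acetonitrile, at B3LYP-D3(BJ)/def2-SVP, in electronic energy. With its second model, the barrier, counted from the separated molecules, rises by 4.0 kcal/mol on the way from the gas phase into the SMD (solvation model based on density) continuum model of acetonitrile, at B3LYP-D3(BJ)/def2-SVP, in electronic energy. Then take toluene: the barrier, counted from the separated molecules, rises by 2.1 kcal/mol on the way from the gas phase into a conductor-like polarizable continuum model of toluene, at B3LYP-D3(BJ)/def2-SVP, in electronic energy. In the second model, the barrier, counted from the separated molecules, rises by 3.1 kcal/mol on the way from the gas phase into the SMD (solvation model based on density) continuum model of toluene, at B3LYP-D3(BJ)/def2-SVP, in electronic energy.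

Where does the step lead? The calculation finds a reaction energy that comes to -26.1 kcal/mol in electronic energy between the minima at the two ends of the path at ωB97M-V/def2-TZVP//B3LYP-D3(BJ)/def2-SVP in the gas phase. The path also shows a reaction energy that comes to -17.7 kcal/mol in electronic energy between the minima at the two ends of the path at B3LYP-D3(BJ)/def2-SVP in the gas phase. The step delivers a reaction energy that comes to -36.5 kcal/mol in electronic energy between the separate, relaxed molecules of the two sides at ωB97M-V/def2-TZVP//B3LYP-D3(BJ)/def2-SVP in the gas phase. The blind forecast of -29.0 kcal/mol for the reaction energy in electronic energy between the separate, relaxed molecules of the two sides at ωB97M-V/def2-TZVP//B3LYP-D3(BJ)/def2-SVP in the gas phase was 7.5 kcal/mol too high.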